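Exam question: for the reaction `COC(=O)[N:3]=[N+:9]=[N-:8].COC(=O)O[CH:6]=[CH2:5]>>COC(=O)O[C@@H:6]1[N:3](C(=O)OC)[N:9]=[N:8][CH2:5]1`, trace the path from the reactant end to the product end, and state where the transition state lies and how high the barrier is.

Two bonds have to be made, N3-C6 and N8-C5. As drawn, no bond breaks outright: N3-N9 drops to a single bond, and C6-C5 drops to a single bond.

The structures give the connections. In the azide, N3 carries the methoxycarbonyl group and is joined to the central nitrogen N9, which bears the formal positive charge; the terminal nitrogen N8 bears the formal negative charge. In the alkene, C6 carries the oxygen of the methyl carbonate group, and C5 is the methylene end, with no substituent on it. The new links tie the two ends of the azide to the two carbons of the alkene: N3 goes to the oxygen-bearing carbon C6, and N8 goes to the methylene carbon C5. The drawn product holds a five-membered ring of three nitrogens and two carbons. The methyl carbonate group stays on its ring carbon, and the methoxycarbonyl group stays on its ring nitrogen.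

As drawn, from left to right, this step is a 1,3-dipolar cycloaddition of an azide to an alkene.

The setting, unless another is named: electronic energy, B3LYP-D3(BJ)/def2-SVP, the gas phase, with a barrier measured from the complex of the two partners. Bond orders are Wiberg bond orders in the IAO basis.

The atoms to watch are the pair N3 and C6 and the pair N8 and C5. At 1% of the stretch of the path in which the bonds change, the electronic energy at B3LYP-D3(BJ)/def2-SVP in the gas phase is 12.1 kcal/mol above the complex of the two partners, with N3-C6 at 2.53 Å (bond order 0.05), N8-C5 at 2.63 Å (0.05).

Where does the transition state lie? 42% of the stretch of the path in which the bonds change lies before the transition state.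

What are the distances N3-C6 and N8-C5 at that saddle point? At 42% of the stretch of the path in which the bonds change, the electronic energy at B3LYP-D3(BJ)/def2-SVP in the gas phase is 21.3 kcal/mol above the complex of the two partners, with N3-C6 at 2.20 Å (bond order 0.28), N8-C5 at 2.08 Å (0.40).

How far have the two forming bonds come there? At the transition state the two forming bonds stand, on average, at 34% of their change in bond order; under 40% counts as early and over 60% as late, so it is early; the per cent of the stretch measures something else, the place on the way.

How high is the barrier? The calculation gives a 21.3 kcal/mol barrier at B3LYP-D3(BJ)/def2-SVP in the gas phase, in electronic energy, above the complex of the two partners. Beside it, the computed profile has a 26.3 kcal/mol barrier at ωB97M-V/def2-TZVP//B3LYP-D3(BJ)/def2-SVP in the gas phase, in electronic energy, above the complex of the two partners.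

Along the path the bonds change in one stage.

Then the same two pairs of atoms, N3 with C6 and N8 with C5, call for a second look. At 99% of the stretch of the path in which the bonds change, the electronic energy at B3LYP-D3(BJ)/def2-SVP in the gas phase is 11.8 kcal/mol below the complex of the two partners, with N3-C6 at 1.60 Å (bond order 0.88), N8-C5 at 1.49 Å (0.99).

From the point at 99% of that stretch the energy has 9.7 kcal/mol yet to fall to the minimum at the product end of the path. The step as a whole has a reaction energy of -21.5 kcal/mol at B3LYP-D3(BJ)/def2-SVP in the gas phase, in electronic energy, between the minima at the two ends of the path.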